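What sits on the reacting atoms as drawn? In `C1CC1[N+:7](=[CH2:8])[O-:9].Cl[C:4]#[CH:3]>>Cl[C:4]1=[CH:3][O:9][N:7](C2CC2)[CH2:8]1`, N7 carries the cyclopropyl group and the formal positive charge, O9 carries the formal negative charge, and C8 is a methylene end; across from them, C4 bears the chlorine and C3 bears a single hydrogen. As drawn, from left to right, this step is a 1,3-dipolar cycloaddition of a nitrone to an alkyne. C8-C4 and O9-C3 are new bonds, C8-N7 drops to a single bond, and C4-C3 drops to a double bond. The product holds a five-membered ring.

What should such a step cost? The forecaster judged the dipole to be open to approach. It reasoned that the chlorine would lower the alkyne pi orbitals and speed the addition somewhat. It thought the linear triple bond would have to bend, which would slow the addition. For the overall energy it expected a release, with two pi bonds exchanged for two new sigma bonds. It expected a double bond to remain in the ring.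

Before any height can mean anything, one convention has to be fixed: unless the sentence names something else, read every energy as electronic energy at ωB97M-V/def2-TZVP on geometries from B3LYP-D3(BJ)/def2-SVP in the gas phase and every barrier as measured from the separated molecules. With that settled, the saddle point carries a barrier of 14.1 kcal/mol at ωB97M-V/def2-TZVP//B3LYP-D3(BJ)/def2-SVP in the gas phase, in electronic energy, above the separated molecules. The blind forecast of 14.0 kcal/mol for the barrier in electronic energy above the separated molecules at ωB97M-V/def2-TZVP//B3LYP-D3(BJ)/def2-SVP in the gas phase turned out 0.1 kcal/mol too low, which counts as a hit.

Is bare electronic energy all that has to be known? Zero-point energy comes in next, and the calculation reports a barrier of 15.0 kcal/mol at ωB97M-V/def2-TZVP//B3LYP-D3(BJ)/def2-SVP in the gas phase, in electronic energy with zero-point energy, above the separated molecules. The next term to ask about is the heat taken up at constant pressure in passing from the starting molecules to the saddle point. That heat is the enthalpy of activation, and it comes to a barrier of 14.4 kcal/mol at ωB97M-V/def2-TZVP//B3LYP-D3(BJ)/def2-SVP in the gas phase, in enthalpy, above the separated molecules. Free energy is the next question, and here the computed answer is a barrier of 25.7 kcal/mol at ωB97M-V/def2-TZVP//B3LYP-D3(BJ)/def2-SVP in the gas phase, in free energy (harmonic, 1 atm), above the separated molecules. What of the treatment of the low modes? Grimme's handling yields a barrier of 26.2 kcal/mol at ωB97M-V/def2-TZVP//B3LYP-D3(BJ)/def2-SVP in the gas phase, in free energy (low modes after Grimme, 1 atm), above the separated molecules. And the standard state? Changing it brings a barrier of 23.8 kcal/mol at ωB97M-V/def2-TZVP//B3LYP-D3(BJ)/def2-SVP in the gas phase, in free energy (harmonic, 1 M), above the separated molecules, and with Grimme's handling a barrier of 24.3 kcal/mol at ωB97M-V/def2-TZVP//B3LYP-D3(BJ)/def2-SVP in the gas phase, in free energy (low modes after Grimme, 1 M), above the separated molecules.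

From where is the climb counted? The two partners also form a complex, a minimum of its own at the reactant end of the path. Counted from there, the saddle point carries a barrier of 19.6 kcal/mol at ωB97M-V/def2-TZVP//B3LYP-D3(BJ)/def2-SVP in the gas phase, in electronic energy, above the complex of the two partners. The free-energy figure from that zero is a barrier of 22.6 kcal/mol at ωB97M-V/def2-TZVP//B3LYP-D3(BJ)/def2-SVP in the gas phase, in free energy (harmonic, 1 M), above the complex of the two partners. One more question concerns the distance between the two zeros themselves. Counted from the complex of the two partners the barrier in electronic energy at B3LYP-D3(BJ)/def2-SVP in the gas phase is 7.5 kcal/mol higher than counted from the separated molecules. Keep basis-set superposition in mind: with a double-zeta basis, partners that sit close use each other's basis functions, so the complex and the saddle point both come out a few kcal/mol too low relative to the separated molecules.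

Where does the step lead? The path ends with a reaction energy of -46.4 kcal/mol at ωB97M-V/def2-TZVP//B3LYP-D3(BJ)/def2-SVP in the gas phase, in electronic energy, between the minima at the two ends of the path. The geometry level alone gives a reaction energy of -43.5 kcal/mol at B3LYP-D3(BJ)/def2-SVP in the gas phase, in electronic energy, between the minima at the two ends of the path. The full step shows a reaction energy of -55.4 kcal/mol at ωB97M-V/def2-TZVP//B3LYP-D3(BJ)/def2-SVP in the gas phase, in electronic energy, between the separate, relaxed molecules of the two sides. The blind forecast of -42.0 kcal/mol for the reaction energy in electronic energy between the separate, relaxed molecules of the two sides at ωB97M-V/def2-TZVP//B3LYP-D3(BJ)/def2-SVP in the gas phase turned out 13.4 kcal/mol too high.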